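In `[BH3-:5][NH3+:8].CC(C)[CH:2]=[O:6]>>[BH2:5][NH2:8].CC(C)[CH2:2][OH:6]`, the bonds H8-O6 and H5-C2 form and the bonds H8-N8 and B5-H5 break. As drawn, from left to right, this step is a transfer of two hydrogens from an amine borane to a carbonyl group. The amine borane consists of boron B5 and nitrogen N8, joined by a single bond, with three hydrogens on each of these atoms. As drawn, B5 carries a formal negative charge and N8 a formal positive charge. Of the three hydrogens on B5, H5 is the one that leaves, and it ends on C2. Of the three hydrogens on N8, H8 is the one that leaves, and it ends on O6. The two hydrogens that travel therefore start on neighbouring atoms of one molecule. The carbonyl partner is isobutyraldehyde, an aldehyde whose carbon C2 bears one hydrogen and an isopropyl group and is joined to oxygen O6 by a double bond. O6 bears no hydrogen and has C2 as its only neighbour. The isopropyl group is attached to C2 through its branching carbon, which carries two methyl groups, and none of its bonds is among those that change. The two molecules share no bond as drawn, so each new bond to hydrogen links an atom of the aldehyde to a hydrogen of the amine borane. C2-O6 drops to a single bond. In the products, C2 bears two hydrogens, the former H5 being the new one, and O6 bears the former H8, which makes the aldehyde a primary alcohol. B5 and N8 bear two hydrogens each, are formally neutral, and are joined by a bond drawn single on both sides. Electronic energies in the gas phase, barriers from the complex of the two partners; both levels on geometries from B3LYP-D3(BJ)/def2-SVP. From the separated molecules this step's barrier at M06-2X/def2-TZVP reads 1.1 kcal/mol; they first bind to a complex 9.6 kcal/mol below them, and from that complex the barriers here are counted. This step's barrier reads 10.7 kcal/mol at M06-2X/def2-TZVP and 13.6 kcal/mol at ωB97M-V/def2-TZVP, a move by +2.9 kcal/mol. Eight of ten of the 155 steps of its class computed alike show a move between +1.7 kcal/mol and +2.9 kcal/mol, with a median of +2.3 kcal/mol: this step lies at the upper edge of that span. Add the class's median to a barrier at M06-2X/def2-TZVP: in eight of ten or more of these steps the sum lay within 0.6 kcal/mol of the barrier at ωB97M-V/def2-TZVP; on a next step of the class allow for as much. For this step the sum is 13.0 kcal/mol and the barrier at ωB97M-V/def2-TZVP 13.6 kcal/mol: 0.6 kcal/mol apart, within the allowance; taken as it is, the barrier at M06-2X/def2-TZVP misses that at ωB97M-V/def2-TZVP by 2.9 kcal/mol; this step is one of the 155 steps counted.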